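I look at what is drawn. The ethyl member runs `CC/[C:3](C)=[S+:1]/[O-:4].N#C[C:6]#[C:5]C#N>>CC[C@@:3]1(C)[S:1][O:4][C:5](C#N)=[C:6]1C#N`. The pentafluorophenyl member runs `C/[C:3](c1c(F)c(F)c(F)c(F)c1F)=[S+:1]\[O-:4].N#C[C:6]#[C:5]C#N>>C[C@@:3]1(c2c(F)c(F)c(F)c(F)c2F)[S:1][O:4][C:5](C#N)=[C:6]1C#N`. In both, C3 carries a methyl group. That carbon also carries the one thing I changed: an ethyl group in one member, a pentafluorophenyl ring in the other. The alkyne, with a cyano group on C5 and another on C6, is common to both.

Now I read the bonds. C3-C6 forms and O4-C5 forms, and the ring that closes holds C3, S1, O4, C5 and C6: five atoms. The changed group stands directly on C3, an atom that gains a bond.

What should that group do? The forecaster reasoned that the alkyne would pull electron density out of the sulfur-oxygen partner. It reasoned that anything feeding that partner would lower the barrier and that anything draining it would raise the barrier. The forecaster expected the ethyl group to enrich that partner a little and to sit comfortably on C3. The five fluorines should drain density from C3 and from the sulfur-oxygen unit. The ortho fluorines should make it costly to bring C6 in. Conjugation of the ring with the carbon-sulfur double bond should be partly lost as C3 pyramidalizes. The forecaster concluded that the ethyl member would have the lower barrier and that a definite gap would separate the two.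

First the convention: barriers are counted from the separated molecules; unless something else is named they are given in electronic energy, in the gas phase, at ωB97M-V/def2-TZVP//B3LYP-D3(BJ)/def2-SVP. The blind forecast that the ethyl member would have the lower barrier holds: the barrier in electronic energy above the separated molecules at ωB97M-V/def2-TZVP//B3LYP-D3(BJ)/def2-SVP in the gas phase for the pentafluorophenyl member, 18.1 kcal/mol, is higher than that for the ethyl member, 16.2 kcal/mol. As for the size of the gap, the blind forecast of 3.0 kcal/mol for the gap by which the ethyl member would lie below the other, both barriers taken in electronic energy above the separated molecules at ωB97M-V/def2-TZVP//B3LYP-D3(BJ)/def2-SVP in the gas phase, came out 1.1 kcal/mol too large, which counts as a hit. From one member to the other, the barrier in electronic energy above the separated molecules at ωB97M-V/def2-TZVP//B3LYP-D3(BJ)/def2-SVP in the gas phase of the ethyl member lies 1.9 kcal/mol below that of the pentafluorophenyl member.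

Now I turn to the transition states. Bond orders are Wiberg bond orders in the IAO basis and charges are IAO charges, at B3LYP-D3(BJ)/def2-SVP. I go to C3, the atom that bears the changed group. The charge on C3 at the transition state of the ethyl member, -0.05 e, is more positive than that at the transition state of the pentafluorophenyl member, -0.08 e. C6 is the atom that C3 bonds to. The charge on C6 at the transition state of the ethyl member, -0.14 e, is more negative than that at the transition state of the pentafluorophenyl member, -0.11 e. The two members are about the same in the mean share of their change in bond order that the two forming bonds have made, the charge on O4 and the charge on C5, all at the transition state.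

How evenly do the two bonds change? The synchronicity at the transition state of the ethyl member, 0.66, is smaller than that at the transition state of the pentafluorophenyl member, 0.77. Where on the path do the saddle points stand? The transition state is early in both members.

Now the end of the step. The reaction energy in electronic energy between the separate, relaxed molecules of the two sides at ωB97M-V/def2-TZVP//B3LYP-D3(BJ)/def2-SVP in the gas phase for the ethyl member, -52.4 kcal/mol, is lower than that for the pentafluorophenyl member, -48.0 kcal/mol. One last look at the barriers: the barrier in electronic energy above the separated molecules at B3LYP-D3(BJ)/def2-SVP in the gas phase for the ethyl member, 6.9 kcal/mol, is lower than that for the pentafluorophenyl member, 8.8 kcal/mol.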